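The forecaster had before it the two drawn reactants, the drawn product, the list of bonds that change and the question asked of it; it had no energy, no optimised geometry and no bond order. The reaction is `C[Si](C)(C)[CH:4]=[N+:6]=[N-:9].C/[CH:3]=[CH:7]/C=O>>C[Si](C)(C)[C@@H:4]1[N:6]=[N:9][C@@H:7](C=O)[C@@H:3]1C`. To name the two molecules, partner A is `C[Si](C)(C)[CH:4]=[N+:6]=[N-:9]`, which bears C4, N6 and N9, and partner B is `C/[CH:3]=[CH:7]/C=O`, which bears C3 and C7. As drawn, two new bonds are made, C4-C3 and N9-C7, and a ring of five atoms with two adjacent nitrogen atoms results. C4 carries the trimethylsilyl group, C3 carries a methyl group, and C7 carries the aldehyde group.

The forecaster reasoned that C4 is the nucleophilic end of the diazo compound. It reasoned that the aldehyde group leaves C3 as the electron-poor carbon of the alkene. The carbon-carbon contact should therefore be the closer of the two at the saddle point, and the nitrogen-carbon contact was expected to stay long. The forecaster thought that the trimethylsilyl group on C4 would push the two molecules apart somewhat, and that this would stretch the carbon-carbon distance beyond that of an unsubstituted diazo carbon. For the barrier, the forecaster argued that the aldehyde group would ease the addition. It expected the methyl group on C3 and the silyl group on C4 each to add a small cost. It assumed that a start from the encounter complex would leave only some residual ordering to be paid for. The transition state was expected to lie midway along the path.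

The geometry comes first. The optimised saddle point, a ring of five reacting atoms with the aldehyde carbonyl s-cis to the reacting double bond beside it, has C4-C3 at 2.06 Å at the transition state. For this carbon-carbon distance, the forecast of 2.25 Å for C4-C3 came out 0.19 Å too long. The second contact appears with N9-C7 at 2.46 Å. The forecast of 2.60 Å for N9-C7 came out 0.14 Å too long, which counts as a hit. For reference, the ring once closed shows C4-C3 at 1.55 Å at the product end of the path and N9-C7 at 1.50 Å.

An energy needs its convention: unless something else is named, an energy here is a free energy (low modes after Grimme, 1 atm) at ωB97M-V/def2-TZVP on geometries from B3LYP-D3(BJ)/def2-SVP in the gas phase, and a barrier is counted from the complex of the two partners. The climb to the saddle point is a barrier in free energy (low modes after Grimme, 1 atm) above the complex of the two partners at ωB97M-V/def2-TZVP//B3LYP-D3(BJ)/def2-SVP in the gas phase that comes to 21.8 kcal/mol. On the height of that climb, the blind forecast of 19.5 kcal/mol for the barrier in free energy (low modes after Grimme, 1 atm) above the complex of the two partners at ωB97M-V/def2-TZVP//B3LYP-D3(BJ)/def2-SVP in the gas phase came out 2.3 kcal/mol too low. Across the whole step the computed profile has a reaction energy in free energy (low modes after Grimme, 1 atm) between the minima at the two ends of the path at ωB97M-V/def2-TZVP//B3LYP-D3(BJ)/def2-SVP in the gas phase that comes to -15.3 kcal/mol.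

What remains is where on the path the saddle point lies, and that is asked of the bond orders. A word on definitions: the bond orders are of Wiberg's kind, in the IAO basis and the charges are IAO charges, at B3LYP-D3(BJ)/def2-SVP. In these terms C4-C3 stands at 49% of its change in bond order at the transition state, and N9-C7 stands at 24% of its change in bond order. Over both contacts, on average the two forming bonds stand at 36% of their change in bond order. As to the position of the saddle point, the blind forecast that the transition state would be central does not hold: the saddle point is early.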